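The ring of reacting atoms at the saddle point has six members, and all six can be picked out of the labelled reaction: `CS(=O)(=O)[C:7]([CH:4]=[CH2:8])=[CH2:2].N#C/[CH:5]=[CH:6]/C#N>>CS(=O)(=O)[C:7]1=[CH:4][CH2:8][C@@H:5](C#N)[C@H:6](C#N)[CH2:2]1`. The step drawn here, read from left to right, is a Diels-Alder reaction. The diene `[CH2:8]=[CH:4][C:7](=[CH2:2])S(C)(=O)=O` is a chain of four carbons in the order C2, C7, C4, C8, with one double bond between C2 and C7 and another between C4 and C8. C2 and C8 are its two methylene ends, C4 carries one hydrogen, and C7 carries the methanesulfonyl group. The dienophile `N#C/[CH:5]=[CH:6]/C#N` has a double bond between C5 and C6; each of these two carbons carries one hydrogen and one cyano group, and the cyano groups are drawn trans across that double bond. Two bonds form: C8-C5 forms at one methylene end of the diene, and C2-C6 forms at the other. C8-C4 drops to a single bond, C7-C2 drops to a single bond, and C5-C6 drops to a single bond. C4-C7 rises to a double bond. The product `CS(=O)(=O)[C:7]1=[CH:4][CH2:8][C@@H:5](C#N)[C@H:6](C#N)[CH2:2]1` is a cyclohexene: the methanesulfonyl group now stands on an alkene carbon of the new ring, and the two cyano groups stand on adjacent stereocentres, C5 and C6. In this class two molecules meet at the saddle point; its barriers here are measured from the separated molecules, at B3LYP-D3(BJ)/def2-SVP, on that level's own geometries and harmonic frequencies, each gas ideal at 1 atm, 298.15 K. The Gibbs free energy of activation is the electronic barrier plus the changes in zero-point energy and thermal enthalpy, plus the entropy term, which is minus the temperature times the change in entropy. This step has an electronic barrier of 9.6 kcal/mol; in free energy it stands at 23.9 kcal/mol: a correction of +14.3 kcal/mol. The entropy term alone comes to +13.5 kcal/mol: at the saddle point two molecules move as one unit, and free motion has turned into vibration. The class is counted over 3,917 steps: their median correction is +15.0 kcal/mol, and four in five of them fall between +14.2 kcal/mol and +15.8 kcal/mol; the step told here lies inside that range. Adding 15.0 kcal/mol to the electronic barrier of each of these steps gave the one in free energy to within 0.8 kcal/mol in at least four cases in five: the margin to keep. On this step the rule predicts 24.6 kcal/mol, the calculation finds 23.9 kcal/mol, 0.7 kcal/mol away, inside the margin.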